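What does `O=[C:1]1[O:9][CH:3](O)[CH2:2]1>>O[CH:3]=[O:9].O=[C:1]=[CH2:2]` do to its bonds, how far does its barrier move between two kinds of calculation, and what should I allow for on a next step of the same kind?

Two bonds have to break, C3-C2 and C1-O9, and none forms. The steps of one class all share one pattern of changing bonds between the same elements; in this step a carbon-carbon bond breaks, a carbon-oxygen bond breaks, a carbon-carbon single bond becomes a double bond and a carbon-oxygen single bond becomes a double bond; the members are steps that start from one molecule, taken from two public data sets and computed anew. In the steps of one class the same bonds change and the same ones share an atom; the members have at most 9 non-hydrogen atoms.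

The reactant `O=[C:1]1[CH2:2][CH:3](O)[O:9]1` is a four-membered lactone, its ring running C1, O9, C3, C2 and back to C1. C1 is the carbonyl carbon of the ester group: it bears an oxygen by a double bond outside the ring, and O9 is the ring oxygen joined to it. C3 bears a hydroxyl group and one hydrogen beside its bond to O9. C2 is a methylene carbon between C1 and C3. The two bonds that break stand on opposite edges of the ring and share no atom. At the saddle point, the reacting atoms C1, C2, C3 and O9 form a ring of four atoms. One molecule gives two. The fragment with C3 and O9 is formic acid, `[O:9]=[CH:3]O`: C3-O9 rises to a double bond, and C3 now bears that oxygen, a hydroxyl group and a hydrogen. The fragment with C1 and C2 is ketene, `[CH2:2]=[C:1]=O`: C2-C1 rises to a double bond, and C1 now bears two double bonds, one to C2 and one to its oxygen.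

Both barriers are electronic energies in the gas phase, counted from the minimum at the reactant end of the path, on geometries from B3LYP-D3(BJ)/def2-SVP. The barrier of this step: 40.2 kcal/mol at B3LYP-D3(BJ)/def2-SVP; 44.8 kcal/mol at ωB97M-V/def2-TZVP; the move, +4.6 kcal/mol. Eight of ten of the 99 steps of its class computed alike show a move between +1.7 kcal/mol and +5.4 kcal/mol, with a median of +3.8 kcal/mol: this step lies inside that span. Take the barrier at B3LYP-D3(BJ)/def2-SVP of a next step computed alike and add the median of its class; the barrier at ωB97M-V/def2-TZVP should lie within 2.1 kcal/mol of that: it held in eight of ten or more of these steps. This step's own barriers, 40.2 kcal/mol at B3LYP-D3(BJ)/def2-SVP and 44.8 kcal/mol at ωB97M-V/def2-TZVP, differ by 4.6 kcal/mol; once the median is added the distance is 0.8 kcal/mol (the sum: 44.0 kcal/mol): within the allowance. This step is one of the 99 steps counted.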